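Question: which bonds change, and between which atoms, in the step `C=[C:2](C)[CH:5](N)[N:8]=[O:1]>>C=[C:2](C)/[N+:8]([O-:1])=[CH:5]/N`, and what barrier does the calculation give for it?

C5 bears one hydrogen, an amino group, the nitroso group made up of N8 and O1, and C2. C2 is an alkene carbon that bears a methyl group and a methylene end. N8 is bonded to C5 and, by a double bond, to O1. The reactant is one open-chain molecule with no formal charges. The bonds that change in this step: a carbon-nitrogen bond forms, a carbon-carbon bond breaks, a carbon-nitrogen single bond becomes a double bond and a nitrogen-oxygen double bond becomes a single bond; the members of its class, steps that start from one molecule, drawn from a public data set and recomputed here, share this pattern. The class takes in which changing bonds share an atom and leaves out all else in a structure; in size the members go up to 8 non-hydrogen atoms.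

In this step C5-C2 breaks and C2-N8 forms. N8-O1 drops to a single bond, and C5-N8 rises to a double bond. The four changing bonds make one connected set: C2 stands in C5-C2 and C2-N8, C5 stands in C5-C2 and C5-N8, and N8 stands in C2-N8, C5-N8 and N8-O1. At the saddle point C2, C5 and N8 form a three-membered ring, and O1 lies outside it. New in the product are the bond from N8 to C2 and the double bond from N8 to C5. N8 there bears a formal positive charge, O1 bears a formal negative charge, and C5 bears its hydrogen, its amino group and N8.

One level throughout, B3LYP-D3(BJ)/def2-SVP, gas phase, geometries and harmonic frequencies included; in this class one molecule passes through the saddle point; each barrier is taken from the minimum at the reactant end of the path. Zero-point energy is what a molecule's vibrations keep at absolute zero; a barrier takes in its change from starting point to saddle point. This step's barrier is 30.8 kcal/mol in electronic energy and 29.0 kcal/mol with zero-point energy: a correction of -1.8 kcal/mol. 31 steps counted for the class: a median correction of -1.7 kcal/mol, four in five between -2.4 kcal/mol and -1.0 kcal/mol; this step's correction lies inside that range. For a further step of the class: its electronic barrier less 1.7 kcal/mol, margin 0.7 kcal/mol: enough in at least four of five counted steps. Tried on this step: 30.8 kcal/mol with 1.7 kcal/mol taken off comes to 29.1 kcal/mol; the calculation gives 29.0 kcal/mol: 0.1 kcal/mol off, inside the margin.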